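Three bonds have to be made or broken in `COC[CH2:6][CH2:5][Se@@:8](C)=[O:1]>>COC[CH:6]=[CH2:5].C[Se:8][OH:1]`: H6-O1 forms, while H6-C6 and C5-Se8 break. As drawn, from left to right, this step is a selenoxide syn elimination.

The reactant `COC[CH2:6][CH2:5][Se@@:8](C)=[O:1]` is a neutral molecule with selenium at its functional centre. As drawn, Se8 carries three groups: O1 by a double bond, a methyl group by a single bond, and C5, the end of an unbranched three-carbon chain. Selenium is drawn with a defined configuration. C5 is a methylene carbon, bonded to Se8 and to C6. C6 is also a methylene carbon, and H6 is one of its two hydrogens. Next to C6 stands the third carbon of the chain, a further methylene group, and this carbon bears a methoxy group. The substituent on C6 is therefore a methoxymethyl group, and the ether oxygen in it stands two atoms away from C6. The molecule holds two oxygen atoms, and of these O1 alone is a reacting atom.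

Two further bonds change along with the three named above. C6-C5 rises to a double bond, and Se8-O1 drops to a single bond. H6 thus moves from carbon to oxygen, and the chain parts from selenium. Two products result. The first, `[CH2:5]=[CH:6]COC`, is allyl methyl ether: C5 is now a terminal methylene carbon, and C6 carries a single hydrogen and the methoxymethyl group. The second, `C[Se:8][OH:1]`, has Se8 bonded to its methyl group and to O1, and O1 now carries the former H6. The selenium atom thereby goes from three drawn substituents to two, and O1 goes from a terminal oxygen to a hydroxyl oxygen. The methyl group on selenium and the methoxy group pass through the step with their bonds unchanged, and no bond of the third chain carbon is touched. One reactant gives two neutral products. At the saddle point the reacting atoms H6, O1, Se8, C5 and C6 form a ring of five atoms.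

At B3LYP-D3(BJ)/def2-SVP in the gas phase: electronic energies, counted from the minimum at the reactant end of the path; a bond's progress is the share made of its change in Wiberg bond order between the path's two ends. 19.4 kcal/mol up to the saddle point, -3.6 kcal/mol from end to end of the path. The saddle point has H6-O1 at 1.30 Å (bond order 0.39), H6-C6 at 1.31 Å (bond order 0.49) and C5-Se8 at 2.47 Å (bond order 0.47). The 73 steps of its class, computed alike, have a median of 46% for how far the three forming and breaking bonds have come at the saddle point, and eight of ten lie between 44% and 48%; here it is 46% on the mean: this step lies inside that span. Of these steps the half with a reaction energy of -6.7 kcal/mol or under has its saddle points at a median of 46%, the other half at 47%: within a point of each other: in this class the two halves do not part; this step is of the less downhill half. Its class beside two others computed alike, in the order of their median reaction energies; each gives that median and the median of how far the bonds have come at the saddle points: 54 steps of the kind a 1,3-dipolar cycloaddition of a nitrile imine to a carbonyl group: -42.9 kcal/mol, 26%; 195 steps of the kind a rearrangement of an isocyanide to a nitrile: -19.3 kcal/mol, 61%; this step's own class, 73 steps: -6.7 kcal/mol, 46%. On a next step of this step's class allow for 2 points to either side of the class's median: eight of ten or more of its steps lie within that. This step's barrier is better taken from ωB97M-V/def2-TZVP, which on the same geometries gives 27.6 kcal/mol.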